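Groups next to the moving part first. Take `n12nc(-c3occc3)nc2nc(N)n[c:2]1[NH:6][C:5]([c:4]1ccccc1)=[O:3]`, molecule A: the carbonyl carbon C5 carries O3 and a phenyl ring through C4, while N6 carries H6 and C2. C2 belongs to a six-membered ring with three nitrogens and an amino group, fused to a five-membered ring with three nitrogens and a furan ring. Then take `[O:7]=[C:11]([CH2:9]C(C)C)[NH:10][c:12]1nc(nc(-c2ccccc2)c1)-c1ccccc1`, molecule B: the carbonyl carbon C11 carries O7 and the methylene carbon C9, which leads on to an isopropyl group, while N10 carries H10 and C12. C12 belongs to a six-membered ring with two nitrogens and two phenyl groups.

Both axes join a carbonyl carbon to a nitrogen holding one hydrogen and one aromatic ring carbon. The differences start at the axis itself: an aromatic ring against an open chain on the carbonyl side, and a fused ring system against a single ring on the nitrogen side. C2 sits between two ring nitrogens, whereas C12 sits between a ring nitrogen and a ring carbon.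

In each the step is a rotation about the bond from carbon to nitrogen in an N-aryl amide. Now for how the numbers were obtained. The source of the structures and energies is the neural network potential OrbMol v2. Molecule A goes first, atom by atom. C2 and H6 of molecule A trade places: C2 is on the side of O3 at the outset, H6 at the finish. C5-N6 of molecule A moves from 1.40 Å through 1.46 Å at the top to 1.41 Å. A turn about C5-C4 of molecule A comes with the motion. The potential was trained to match ωB97M-V in def2-TZVPD. Time for the energies. The measure is gas-phase electronic energy, from the starting form. The profile climbs to a barrier of 6.4 kcal/mol for molecule A. A single starting conformer stands behind each barrier. The end minus the start of molecule A comes to 0.5 kcal/mol, and the two count as level.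

On to the second drawing. C12 and H10 of molecule B trade places: C12 is on the side of O7 at the outset, H10 at the finish. C11-N10 of molecule B moves from 1.38 Å through 1.46 Å at the top to 1.40 Å. The group joined through C9-C11 of molecule B turns as well. N10-C12 of molecule B turns as well on the way. The profile here shows a climb of 15.1 kcal/mol to the saddle point for molecule B. The second minimum of molecule B sits 4.0 kcal/mol above the first.

One way over the top was located per molecule, and others may exist. Keep that in mind when reading the pair side by side. The molecules differ in more than the groups next to the axis. Now the bottom line. Molecule A passes over a barrier 8.7 kcal/mol lower than that of molecule B.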